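In `O=[C:6]=[CH2:9].FC[C:3]#[CH:4]>>O=[C:6]1[CH2:9][CH:4]=[C:3]1CF` the bonds to be made are C9-C4 and C6-C3. As drawn, from left to right, this step is a [2+2] cycloaddition of a ketene with an alkyne to a cyclobutenone. On the left stands the ketene `[CH2:9]=[C:6]=O`, in which C6 carries the oxygen and C9 is a methylene end, joined to C6 by a double bond. Its partner is the alkyne `[CH:4]#[C:3]CF`, whose triple bond is C3-C4. C4 bears one hydrogen, and C3 bears the fluoromethyl group. On the right stands a single molecule, the cyclobutenone `O=[C:6]1[CH2:9][CH:4]=[C:3]1CF`, which contains a four-membered ring. The new bond C9-C4 joins the methylene end to the hydrogen-bearing alkyne carbon. The new bond C6-C3 joins the carbonyl carbon to the carbon with the fluoromethyl group. C9-C6 drops to a single bond, and C3-C4, a triple bond on the left, is a double bond on the right. No pair of atoms bonded on the left stands unbonded on the right. A single level serves throughout, B3LYP-D3(BJ)/def2-SVP in the gas phase, for geometries and harmonic frequencies too; throughout this class two molecules become one; both reaction energies are taken between the separate, relaxed molecules of the two sides, the reactant side's energy being taken off the product side's. This step's reaction energy: -43.1 kcal/mol in electronic energy, -37.9 kcal/mol with zero-point energy; the correction is +5.2 kcal/mol. Joining two molecules into one turns part of their free motion into vibrations; each vibration holds zero-point energy even at absolute zero, and the product side carries more of that energy. Whatever the class, over 22,029 computed steps in which two molecules become one, the largest with 28 non-hydrogen atoms, the corrections have their median at +4.5 kcal/mol; +3.4 kcal/mol to +5.6 kcal/mol holds four in five; without a class to go by, the estimate is the electronic reaction energy plus 4.5 kcal/mol, give or take 1.1 kcal/mol. That count is mostly of cycloadditions, though, and a whole class of any kind can lie outside its margin. +4.0 kcal/mol is the median correction of 76 counted steps of this one class; four in five of them lie from +3.5 kcal/mol to +5.2 kcal/mol; this step's own correction lies at the upper end of that range. To estimate the reaction energy with zero-point energy of a further step of this class, add 4.0 kcal/mol to its electronic reaction energy and allow 1.2 kcal/mol (how far that range reaches from its median); what the margin covers is the correction's spread, not the error of a reaction energy. Worked on this step, the rule by the count of molecules gives -38.6 kcal/mol; computed: -37.9 kcal/mol; 0.7 kcal/mol apart, inside the count's margin of 1.1 kcal/mol. Worked with the class's median, -43.1 kcal/mol plus 4.0 kcal/mol comes to -39.1 kcal/mol, 1.2 kcal/mol from the computed -37.9 kcal/mol, inside the class's margin of 1.2 kcal/mol; of the two the rule by the count of molecules lands nearer.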